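`COc1ccc([C:6]#[N+:8][N-:4]C)cc1.[CH2:7]=[O:1]`

One group separates the two reactions: the group on C6 is 4-methoxyphenyl in one member and tert-butyl in the other. The 4-methoxyphenyl member runs as `COc1ccc([C:6]#[N+:8][N-:4]C)cc1.[CH2:7]=[O:1]>>COc1ccc([C:6]2=[N:8][N:4](C)[CH2:7][O:1]2)cc1`, and the tert-butyl member runs as `CC(C)(C)[C:6]#[N+:8][N-:4]C.[CH2:7]=[O:1]>>CC(C)(C)[C:6]1=[N:8][N:4](C)[CH2:7][O:1]1`. Nothing else differs. In each, N8 stands between C6 and N4, N4 carries a methyl group, and the partner is formaldehyde, `C=O`.

Where does the change sit relative to the reacting atoms? Two bonds form. C6-O1 is one of them and N4-C7 is the other. C6 therefore gains a bond, and the varied group is attached directly to that atom. Then C6-N8 drops to a double bond and O1-C7 drops to a single bond. The N4-N8 link is drawn single on both sides of the arrow. The new ring holds five atoms: C6, N8, N4, C7 and O1.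

That leaves three open questions. What does the swap on C6 do to the barrier? What does it do to the two forming bonds at the transition state? Where does each member's step end?

The barrier comes up for answer here. Barriers are counted from the separated molecules; unless something else is named they are given in electronic energy, in the gas phase, at ωB97M-V/def2-TZVP//B3LYP-D3(BJ)/def2-SVP. For the swap on C6, from the 4-methoxyphenyl member to the tert-butyl member the barrier in electronic energy above the separated molecules at ωB97M-V/def2-TZVP//B3LYP-D3(BJ)/def2-SVP in the gas phase goes down by 1.3 kcal/mol, from -1.9 kcal/mol to -3.2 kcal/mol.

Now the transition states, where the reacting atoms form a ring of five atoms in each member. The bond orders are of Wiberg's kind, in the IAO basis, at B3LYP-D3(BJ)/def2-SVP. The bond to ask about at the outset is C6-O1, which ends on the carbon bearing the varied group. How far has it come in each member? The next bond is N4-C7, at the opposite end of the forming ring. How far has that one come, and how evenly do the two bonds change? The two members are about the same in the mean share of their change in bond order that the two forming bonds have made, the share of its change in bond order that C6-O1 has made, the share of its change in bond order that N4-C7 has made and the synchronicity, all at the transition state.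

Where on the path do these saddle points stand? The transition state is early in both members.

The step ends in the ring compounds `COc1ccc(C2=NN(C)CO2)cc1` and `CN1COC(C(C)(C)C)=N1`. For these two products, the reaction energy in electronic energy between the separate, relaxed molecules of the two sides at ωB97M-V/def2-TZVP//B3LYP-D3(BJ)/def2-SVP in the gas phase for the 4-methoxyphenyl member, -64.9 kcal/mol, and that for the tert-butyl member, -65.8 kcal/mol, are about the same.

A second reading of the barrier closes the comparison: the barrier in electronic energy above the separated molecules at B3LYP-D3(BJ)/def2-SVP in the gas phase for the 4-methoxyphenyl member, -4.2 kcal/mol, is higher than that for the tert-butyl member, -5.4 kcal/mol.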